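`COC(OC)[C@@H:9]([C:2](C)=[O:7])[SiH:5](C)C>>COC(OC)/[CH:9]=[C:2](/C)[O:7][SiH:5](C)C`

`CCC[C@H:9]([C:2](C)=[O:7])[SiH:5](C)C>>CCC/[CH:9]=[C:2](/C)[O:7][SiH:5](C)C`

The two reactions drawn here belong to one class: read from left to right, each is a 1,3-shift of a silyl group from carbon to oxygen.

One change in constitution separates the two drawings: the group on C9 is dimethoxymethyl in the dimethoxymethyl member and propyl in the propyl member. Everything else is shared, except that the two reactants are drawn with opposite configurations at C9, which does not affect the barriers. Each reactant is a methyl ketone: C2 carries a methyl group, has a double bond to O7 and is joined to C9. Besides the varied group, C9 carries a hydrogen and the silicon Si5, which has two methyl groups and its own hydrogen. C9 is a stereocentre as drawn in both reactants.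

Now the bond changes, the same in both members: Si5-O7 forms and Si5-C9 breaks. In the drawing, C9-C2 rises to a double bond and C2-O7 drops to a single bond. Silicon ends up on oxygen, with no new partner for C9 beyond C2.

The varied group stands directly on C9, a reacting atom and one end of the breaking bond. In the dimethoxymethyl member, the two methoxy groups sit on the carbon attached to C9, one atom further out. Each product is a silyl enol ether, with the varied group on the alkene carbon C9 and the methyl group on C2.

The level and the medium stay the same throughout: B3LYP-D3(BJ)/def2-SVP, in the gas phase; each structure is optimised at B3LYP-D3(BJ)/def2-SVP, and the harmonic frequencies are computed on it at the same level; the two barriers have the same kind of zero: the reactant at its lowest located minimum; at 1.0 kcal/mol or less a gap counts as too close to call; for the free energies every molecule counts as an ideal gas at 1 atm and 298.15 K.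

The dimethoxymethyl member comes to a barrier of 34.7 kcal/mol in electronic energy, the propyl member to one of 37.0 kcal/mol: the two lie 2.3 kcal/mol apart, and the dimethoxymethyl member has the lower barrier.

In free energy the calculation gives 35.1 kcal/mol for the dimethoxymethyl member and 36.9 kcal/mol for the propyl member; the dimethoxymethyl member's is the lower by 1.8 kcal/mol.

The change from electronic energy to free energy moves the dimethoxymethyl member's barrier by +0.4 kcal/mol and the propyl member's by -0.1 kcal/mol: the gap (the propyl member's barrier less the dimethoxymethyl member's) goes from +2.3 kcal/mol to +1.8 kcal/mol and so moves by 0.5 kcal/mol.

Taking the counted pairs of the class together, 196 pairs of 185 reactions, the sizes of the moves have these medians: 0.4 kcal/mol for a barrier, 0.5 kcal/mol for a gap; for eight of ten gaps the move is 0.9 kcal/mol or less; of the 127 pairs whose gap is called in electronic energy, the order in free energy is the same in 105, the reverse in none and too close to call in 22; this pair is among those counted.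

If a further pair of this class is in question, carry the gap over from electronic energy to free energy unchanged and allow 0.9 kcal/mol, which covers eight cases of ten; a barrier's own median move, 0.4 kcal/mol, does not exceed a gap's 0.5 kcal/mol; the 0.9 kcal/mol comes from the spread of the gaps' moves and says nothing of the error of the harmonic treatment.

For this pair the gap's move is 0.5 kcal/mol: within the 0.9 kcal/mol that covers eight cases of ten; the dimethoxymethyl member has the lower barrier in electronic energy and in free energy alike: the order holds.

How often such an estimate holds was counted on some computed cases of the class; for further cases it may hold less often.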